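How high is the barrier for `COC(=O)[N-:3][N+:4](C)=[CH2:9].C=CC[CH:5]=[CH2:6]>>C=CC[C@@H:5]1[N:3](C(=O)OC)[N:4](C)[CH2:9][CH2:6]1`, and what does the transition state look like when the two molecules meet?

Looking at these structures, the forecaster thought of the ester group on N3 and expected it to pull electron density out of that anionic nitrogen. Before we follow that thought any further, let us read the drawing together, slowly.

As drawn, from left to right, this step is a 1,3-dipolar cycloaddition of an azomethine imine to an alkene.

Partner A is `[CH2:9]=[N+:4](C)[N-:3]C(=O)OC`, which bears N3, N4 and C9, and partner B is `C=CC[CH:5]=[CH2:6]`, which bears C5 and C6. In partner A, N4 carries the positive charge and N3 the negative one. The ester group sits on N3, a methyl group sits on N4, and C9 is the methylene end. Partner B has two terminal alkenes. The one drawn as reacting is C5 and C6, and the other stays untouched in the allyl group on C5. Two bonds form, C9-C6 and N3-C5. C9-N4 drops to a single bond, and so does C6-C5. The product is a five-membered ring that holds both nitrogens.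

Now back to the forecaster's reasoning. The forecaster reasoned that the main flow of electrons would run from the occupied pi orbital of the alkene into the empty orbital of partner A. The forecaster expected that empty orbital to be largest on C9. The unsubstituted end of the alkene should be its most nucleophilic carbon, so C6 should reach toward C9 first. The bond between N3 and C5 was expected to trail, and the forecaster pictured it as clearly the longer of the two at the transition state. The forecaster judged the alkene to be unactivated and partner A to be moderately stabilised by its ester. The forecaster reasoned from these two features to an estimate of the barrier, and it judged the length of each forming bond as well. The transition state should be central, roughly midway along the path.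

Now set the structures aside and turn to the calculation. The path runs in one stage. The saddle point on that path has a single imaginary frequency of 326i cm-1.

Start with the geometry of that saddle point, which has C9-C6 measuring 2.25 Å at the transition state. The forecast of 2.18 Å for C9-C6 came out 0.07 Å too short, which counts as a hit. Across the forming ring, the optimised structure has N3-C5 measuring 2.32 Å. The forecast of 2.42 Å for N3-C5 came out 0.10 Å too long, which counts as a hit. For scale, the finished ring has C9-C6 measuring 1.54 Å at the product end of the path and N3-C5 measuring 1.48 Å. Look also at the vibration that carries the system over the saddle: C9-C6 makes up 77% of the stretching of the two forming bonds in the imaginary mode, and N3-C5 makes up 23% of the stretching of the two forming bonds in the imaginary mode.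

Next comes the question of progress along the path, and one convention belongs here: the bond orders are of Wiberg's kind, in the IAO basis and the charges are IAO charges, at B3LYP-D3(BJ)/def2-SVP. The new bonds appear in the saddle point as C9-C6 with a bond order of 0.34 at the transition state and N3-C5 with a bond order of 0.25. The two old double bonds appear as C9-N4 with a bond order of 1.42 and C6-C5 with a bond order of 1.59. C9-C6 has made 34% of its change in bond order, and N3-C5 has made 26% of its change in bond order. On average the two forming bonds stand at 30% of their change in bond order. The blind forecast that the transition state would be central does not hold: the transition state is early.

That leaves the energies, and here is the convention for them: energies are given in electronic energy at ωB97M-V/def2-TZVP//B3LYP-D3(BJ)/def2-SVP in the gas phase and a barrier is counted from the separated molecules, unless something else is named. Across the whole step the calculation has a reaction energy that comes to -53.9 kcal/mol between the separate, relaxed molecules of the two sides, in electronic energy at ωB97M-V/def2-TZVP//B3LYP-D3(BJ)/def2-SVP in the gas phase. Now go to the saddle point and pull the two partners apart in thought. Partner A needs 9.4 kcal/mol of electronic energy to distort partner A into its transition-state shape at B3LYP-D3(BJ)/def2-SVP in the gas phase. Partner B needs 6.2 kcal/mol of electronic energy to distort partner B into its transition-state shape at B3LYP-D3(BJ)/def2-SVP in the gas phase. Set against these stands an electronic interaction energy of -15.7 kcal/mol between the two distorted partners at the transition state at B3LYP-D3(BJ)/def2-SVP in the gas phase.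

Finally, the height of the climb itself. One set of structures, the saddle point and the minima on both sides as optimised at B3LYP-D3(BJ)/def2-SVP, gives a barrier in electronic energy above the separated molecules in the gas phase of 8.8 kcal/mol at B3LYP/6-31G(d), 4.9 kcal/mol at M06-2X/6-311+G(d,p), 3.0 kcal/mol at M06-2X/6-31G(d) and 5.9 kcal/mol at ωB97M-V/def2-TZVP. The blind forecast of 17.5 kcal/mol for the barrier in electronic energy above the separated molecules at ωB97M-V/def2-TZVP//B3LYP-D3(BJ)/def2-SVP in the gas phase came out 11.6 kcal/mol too high.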